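`C[N+:8]([B-:6](F)(F)[CH2:7][C:9](c1cc(F)cc(F)c1)=[CH2:3])=[CH2:4]`

The ring of six atoms in which the bonds change runs through B6, C7, C9, C3, C4 and N8, and the reaction as drawn is `C[N+:8]([B-:6](F)(F)[CH2:7][C:9](c1cc(F)cc(F)c1)=[CH2:3])=[CH2:4]>>C[N:8]([B:6](F)F)[CH2:4][CH2:3][C:9](c1cc(F)cc(F)c1)=[CH2:7]`. As drawn, from left to right, this step is a transfer of the allyl group from boron to the imine carbon within the adduct of an allylborane with an imine, over a ring of six, giving an aminoborane. On the left stands a single molecule with two formal charges, minus on B6 and plus on N8, which are joined by the B6-N8 bond. Its imine part has the N8-C4 double bond, with C4 as a methylene end. Its allyl part is tied to boron through the methylene carbon C7, and C9 carries a double bond to the methylene end C3. B6 also bears two fluorine atoms, N8 a methyl group, and C9 an aryl group with a fluorine atom at each meta position. On the right stands again a single molecule, an aminoborane with no formal charges on B6 or N8. The new bond is C3-C4, a carbon-carbon single bond; it joins the imine carbon to the end of the allyl unit opposite C7. The C7-B6 bond breaks, and C7 has no bond to boron on the product side. C9-C7 rises to a double bond, which leaves C7 as a methylene end. C3-C9 drops to a single bond. N8-C4 drops to a single bond, and N8 is an amine nitrogen there, with C4 as a saturated carbon. In this class one molecule becomes another; for both reaction energies the reactant side's energy is taken off the product side's: a difference between the reactant and the product, each at its lowest located minimum; the level is B3LYP-D3(BJ)/def2-SVP in the gas phase, for geometries and harmonic frequencies too; 298.15 K, every species an ideal gas at 1 atm; the entropy term means minus the temperature times the entropy of the product side less that of the reactant side, so lost entropy shows as a plus. This step has an electronic reaction energy of -24.6 kcal/mol; in free energy it stands at -22.3 kcal/mol: a correction of +2.3 kcal/mol. The number of molecules stays the same, so translation and nearly all rotation carry over: the entropy term alone comes to +0.6 kcal/mol; zero-point energy and thermal enthalpy account for the other +1.7 kcal/mol of the correction. For the 17,607 computed steps of whatever class in which one molecule becomes another, the largest with 26 non-hydrogen atoms, the median of the corrections is +0.1 kcal/mol and four in five fall between -1.6 kcal/mol and +3.1 kcal/mol; without a class to go by, the rule by the count of molecules gives the estimate: the electronic reaction energy itself, with a margin of 3.0 kcal/mol. For the 192 steps counted in this class alone the correction has a median of +1.5 kcal/mol and spans +0.5 kcal/mol to +2.6 kcal/mol in four cases of five; this step's own correction lies inside that range. With the class known, add 1.5 kcal/mol to a further step's electronic reaction energy to get the one in free energy, with a margin of 1.1 kcal/mol, the greatest distance from the median inside that range; at least four in five of the counted steps lie within it; such a margin covers the correction alone and says nothing of how accurate either reaction energy is; the class's margin, 1.1 kcal/mol, is more than half of its median correction's 1.5 kcal/mol: the class's rule tells the sign of the correction rather than its size. Worked on this step, the rule by the count of molecules keeps -24.6 kcal/mol; the calculation has -22.3 kcal/mol; the two lie 2.3 kcal/mol apart, inside the count's margin of 3.0 kcal/mol. With the class known, -24.6 kcal/mol plus 1.5 kcal/mol comes to -23.1 kcal/mol, which leaves 0.8 kcal/mol to the computed -22.3 kcal/mol, inside the class's margin of 1.1 kcal/mol; on this step the class's rule is the closer of the two.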